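In `C[N-:5][N+:8]#[C:3]c1ccc(F)cc1.FC(F)(F)OC[C:4]#[CH:7]>>C[n:5]1[n:8][c:3](-c2ccc(F)cc2)[c:4](COC(F)(F)F)[cH:7]1` a methyl group sits on N5, a fluorophenyl ring sits on C3, and N8 stands between them, with a negative formal charge on N5 and a positive one on N8. C3 and N8 are joined by a triple bond as drawn. On the other molecule, C7 is the end of a triple bond and carries a hydrogen, while C4 carries a methylene group whose oxygen leads on to a trifluoromethyl group. As drawn, from left to right, this step is a 1,3-dipolar cycloaddition of a nitrile imine to an alkyne. Two bonds form: C3-C4 links the carbon with the aryl ring to the carbon with the methylene group, and N5-C7 links the methylated nitrogen to the terminal carbon. The product has a five-membered ring.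

Before I plan around a barrier for this step, I have some questions. How high is it? What happens to the figure as I move from one kind of energy to the next? And where does the count begin?

A word on the ground rules: unless something else is named, an energy here is an electronic energy at ωB97M-V/def2-TZVP on geometries from B3LYP-D3(BJ)/def2-SVP in the gas phase, and a barrier is counted from the separated molecules. This step then carries a barrier above the separated molecules, in electronic energy at ωB97M-V/def2-TZVP//B3LYP-D3(BJ)/def2-SVP in the gas phase that comes to 4.8 kcal/mol. Now the other kinds of energy, one at a time. Next comes a barrier above the separated molecules, in electronic energy with zero-point energy at ωB97M-V/def2-TZVP//B3LYP-D3(BJ)/def2-SVP in the gas phase that comes to 5.7 kcal/mol. The enthalpy of activation is the heat that has to go in, at constant pressure, to bring the starting molecules to the saddle point. For this step the calculation has a barrier above the separated molecules, in enthalpy at ωB97M-V/def2-TZVP//B3LYP-D3(BJ)/def2-SVP in the gas phase that comes to 5.4 kcal/mol. Free energy is the kind I look at next, and here the step has a barrier above the separated molecules, in free energy (harmonic, 1 atm) at ωB97M-V/def2-TZVP//B3LYP-D3(BJ)/def2-SVP in the gas phase that comes to 18.8 kcal/mol. The treatment of the low vibrational modes is the next setting, and that brings a barrier above the separated molecules, in free energy (low modes after Grimme, 1 atm) at ωB97M-V/def2-TZVP//B3LYP-D3(BJ)/def2-SVP in the gas phase that comes to 19.9 kcal/mol. The standard state is the remaining setting. The harmonic treatment then gives a barrier above the separated molecules, in free energy (harmonic, 1 M) at ωB97M-V/def2-TZVP//B3LYP-D3(BJ)/def2-SVP in the gas phase that comes to 16.9 kcal/mol. The low-mode treatment gives a barrier above the separated molecules, in free energy (low modes after Grimme, 1 M) at ωB97M-V/def2-TZVP//B3LYP-D3(BJ)/def2-SVP in the gas phase that comes to 18.0 kcal/mol.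

So far every barrier has had the separated molecules as its zero. The two partners also form a complex, and that minimum at the reactant end of the path is a starting point of its own. From that zero the step has a barrier above the complex of the two partners, in electronic energy at ωB97M-V/def2-TZVP//B3LYP-D3(BJ)/def2-SVP in the gas phase that comes to 9.9 kcal/mol. The same zero gives a barrier above the complex of the two partners, in free energy (low modes after Grimme, 1 atm) at ωB97M-V/def2-TZVP//B3LYP-D3(BJ)/def2-SVP in the gas phase that comes to 11.7 kcal/mol. How far apart do the two zeros lie? Counted from the complex of the two partners the barrier in electronic energy at B3LYP-D3(BJ)/def2-SVP in the gas phase is 8.0 kcal/mol higher than counted from the separated molecules. One caution: in a basis of this size each partner borrows the other's basis functions once the two are close, which lowers the complex and the transition state by a few kcal/mol against the separated molecules (basis-set superposition).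

Where does the step lead? The step has a -108.7 kcal/mol reaction energy between the minima at the two ends of the path, in electronic energy at B3LYP-D3(BJ)/def2-SVP in the gas phase. The path also shows a -112.7 kcal/mol reaction energy between the minima at the two ends of the path, in electronic energy at ωB97M-V/def2-TZVP//B3LYP-D3(BJ)/def2-SVP in the gas phase.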